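Student: For this reaction, `[CH:9]#[N+:3][S-:4].COC(=O)[C:6]#[C:2]c1ccccc1>>COC(=O)[c:6]1[cH:9][n:3][s:4][c:2]1-c1ccccc1`, I keep seeing "the barrier" quoted, but which number is the barrier?

Tutor: Start with the bonds. Two new bonds have to be made, C9-C6 and S4-C2, and as drawn nothing is broken outright. Look at the left side. C9 carries the hydrogen and is triple-bonded to N3, and N3 stands between C9 and the terminal S4. In the alkyne, C6 bears the ester group, C2 bears the phenyl ring, and a triple bond joins them. On the right side, C9-N3 and C6-C2 stand as ring bonds. The product is a five-membered ring with the ester group and the phenyl ring on neighbouring carbons.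

As drawn, from left to right, this step is a 1,3-dipolar cycloaddition of a nitrile sulfide to an alkyne.

Both ends of the path can be read from the drawing. The height of the saddle point between them cannot. How high does it stand above the two molecules? And if the structures stay as they are and the energy method changes, does the height stay the same?

Let us fix a convention: energies are given in electronic energy at ωB97M-V/def2-TZVP//B3LYP-D3(BJ)/def2-SVP in the gas phase, unless something else is named, and a barrier is counted from the separated molecules. The calculation finds a 9.0 kcal/mol barrier in electronic energy above the separated molecules at ωB97M-V/def2-TZVP//B3LYP-D3(BJ)/def2-SVP in the gas phase. That is one correct answer, and this saddle point carries others.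

What does its height become at the other levels? With the saddle point and the minima on both sides kept as optimised at B3LYP-D3(BJ)/def2-SVP, the barrier in electronic energy above the separated molecules in the gas phase comes to 4.0 kcal/mol at B3LYP-D3(BJ)/def2-SVP, 4.2 kcal/mol at B3LYP-D3(BJ)/6-31G(d), 8.1 kcal/mol at M06-2X/6-31G(d), 10.3 kcal/mol at ωB97X-D/6-311+G(d,p) and 9.0 kcal/mol at ωB97M-V/def2-TZVP.

Now measure these against the level that produced the geometries. Begin with the entry right beside it. Set against B3LYP-D3(BJ)/def2-SVP, B3LYP-D3(BJ)/6-31G(d)//B3LYP-D3(BJ)/def2-SVP moves the barrier, counted from the separated molecules, by 0.1 kcal/mol, which counts as about the same, both in electronic energy in the gas phase. Move on to the next one along. Set against B3LYP-D3(BJ)/def2-SVP, M06-2X/6-31G(d)//B3LYP-D3(BJ)/def2-SVP raises the barrier, counted from the separated molecules, by 4.1 kcal/mol, both in electronic energy in the gas phase. Then take the one beyond that. Set against B3LYP-D3(BJ)/def2-SVP, ωB97X-D/6-311+G(d,p)//B3LYP-D3(BJ)/def2-SVP raises the barrier, counted from the separated molecules, by 6.3 kcal/mol, both in electronic energy in the gas phase.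

Where does the step lead? The path has a reaction energy in electronic energy between the minima at the two ends of the path at B3LYP-D3(BJ)/def2-SVP in the gas phase that comes to -75.7 kcal/mol. The calculation reaches a reaction energy in electronic energy between the minima at the two ends of the path at ωB97M-V/def2-TZVP//B3LYP-D3(BJ)/def2-SVP in the gas phase that comes to -84.1 kcal/mol.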